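`CC/[CH:4]=[CH:5]/[CH:8]=[CH2:9].O=C[C:7](Br)=[CH2:2]`

Two bonds have to be made in this reaction, C9-C7 and C4-C2, and no bond has to break outright. Three drawn double bonds are in play: C9-C8 drops to a single bond, C5-C4 drops to a single bond, and C7-C2 drops to a single bond, while C8-C5 rises to a double bond. The ethyl member shows the whole change: `CC/[CH:4]=[CH:5]/[CH:8]=[CH2:9].O=C[C:7](Br)=[CH2:2]>>CC[C@H:4]1[CH:5]=[CH:8][CH2:9][C@@:7](Br)(C=O)[CH2:2]1`. In all ten members the reacting atoms form a ring of six atoms, running C4, C5, C8, C9, C7, C2. The product of the ethyl member, `CC[C@H:4]1[CH:5]=[CH:8][CH2:9][C@@:7](Br)(C=O)[CH2:2]1`, keeps one double bond in that ring, between C5 and C8, with the bromine and the formyl group both on C7.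

What is the same from member to member, and what is open? The partner of the diene never changes: it is `[CH2:2]=[C:7](Br)C=O`, with C2 as its methylene end and C7 carrying bromine and the formyl group. The diene has a methylene end at C9 and, on C4, the one group that varies. Where does that group sit relative to the reacting atoms? Directly on one of them: C4 is the atom that takes up the new bond to C2, and C9 lies three bonds along the diene, at the opposite end.

The members fall into three sets by the atom that joins the group to C4. Carbon joins it in the methyl, ethyl, methoxymethyl, cyclopropyl and trifluoromethyl members, for instance `[CH2:9]=[CH:8]/[CH:5]=[CH:4]/C` and `[CH2:9]=[CH:8]/[CH:5]=[CH:4]/C(F)(F)F`. Oxygen joins it in the methoxy and acetoxy members, `[CH2:9]=[CH:8]/[CH:5]=[CH:4]/OC` and `[CH2:9]=[CH:8]/[CH:5]=[CH:4]/OC(C)=O`. A halogen stands directly on C4 in the fluoro, chloro and bromo members, for instance `C=C/C=C/F`.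

Do these sets mean anything for the height of the climb? That takes numbers. Barriers are counted from the separated molecules; unless something else is named they are given in electronic energy, in the gas phase, at ωB97M-V/def2-TZVP//B3LYP-D3(BJ)/def2-SVP.

Start with two members joined through carbon: in the calculation, the barrier in electronic energy above the separated molecules at ωB97M-V/def2-TZVP//B3LYP-D3(BJ)/def2-SVP in the gas phase for the ethyl member, 15.4 kcal/mol, and that for the methoxymethyl member, 14.7 kcal/mol, are about the same. Setting an oxygen-joined group beside a carbon-joined one, the barrier in electronic energy above the separated molecules at ωB97M-V/def2-TZVP//B3LYP-D3(BJ)/def2-SVP in the gas phase for the methoxy member, 17.5 kcal/mol, is higher than that for the methyl member, 15.8 kcal/mol. The trifluoromethyl and acetoxy members make another such pair: the barrier in electronic energy above the separated molecules at ωB97M-V/def2-TZVP//B3LYP-D3(BJ)/def2-SVP in the gas phase for the trifluoromethyl member, 16.6 kcal/mol, is higher than that for the acetoxy member, 15.2 kcal/mol. Next, a halogen stands beside a three-membered ring: the barrier in electronic energy above the separated molecules at ωB97M-V/def2-TZVP//B3LYP-D3(BJ)/def2-SVP in the gas phase for the chloro member, 16.7 kcal/mol, is higher than that for the cyclopropyl member, 15.5 kcal/mol. The remaining halogens, bromo and fluoro, go side by side: the barrier in electronic energy above the separated molecules at ωB97M-V/def2-TZVP//B3LYP-D3(BJ)/def2-SVP in the gas phase for the bromo member, 16.7 kcal/mol, and that for the fluoro member, 16.2 kcal/mol, are about the same. How wide is the whole spread? The calculation finds a range of 2.8 kcal/mol between the lowest and the highest value of the barrier in electronic energy above the separated molecules at ωB97M-V/def2-TZVP//B3LYP-D3(BJ)/def2-SVP in the gas phase in the series.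

Heights alone leave the geometry open, and a careful reader asks for it next. One convention belongs here: charges are IAO charges and bond orders are Wiberg bond orders in the IAO basis, at B3LYP-D3(BJ)/def2-SVP. Where do the ten transition states stand on the path? The transition state is early in all ten members.

What are the two forming distances in each member? Among the open-chain groups joined through carbon, the optimised structures have C9-C7 at 2.54 Å and C4-C2 at 2.05 Å at the transition state of the methyl member, C9-C7 at 2.55 Å and C4-C2 at 2.05 Å at the transition state of the ethyl member and C9-C7 at 2.57 Å and C4-C2 at 2.04 Å at the transition state of the methoxymethyl member. The other two carbon-joined members have C9-C7 at 2.49 Å and C4-C2 at 2.06 Å at the transition state of the cyclopropyl member and C9-C7 at 2.57 Å and C4-C2 at 2.06 Å at the transition state of the trifluoromethyl member. The oxygen-joined pair has C9-C7 at 2.36 Å and C4-C2 at 2.07 Å at the transition state of the methoxy member and C9-C7 at 2.46 Å and C4-C2 at 2.07 Å at the transition state of the acetoxy member. The three halogens have C9-C7 at 2.56 Å and C4-C2 at 2.04 Å at the transition state of the fluoro member, C9-C7 at 2.50 Å and C4-C2 at 2.07 Å at the transition state of the chloro member and C9-C7 at 2.51 Å and C4-C2 at 2.07 Å at the transition state of the bromo member.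

Which of the two new bonds has come further? At the transition state of the methoxy member, C9-C7 is less advanced than C4-C2, and C4-C2 is further along than C9-C7 at the transition state of the cyclopropyl member.

Does the C9-C7 distance change along with the barrier?

Among the ten members, in ten of the fourteen pairs that differ in both, the lower barrier in electronic energy above the separated molecules at ωB97M-V/def2-TZVP//B3LYP-D3(BJ)/def2-SVP in the gas phase goes with the longer C9-C7 distance at the transition state, in the other four with the shorter: the two do not go one way together; in six further pairs the barrier differs though that distance does not.

The group sits on C4, and C4 is the next place to look. What charge does that atom carry at each transition state? For the open-chain groups joined through carbon, the calculation has C4 with a charge of -0.08 e at the transition state of the methyl member, C4 with a charge of -0.08 e at the transition state of the ethyl member and C4 with a charge of -0.09 e at the transition state of the methoxymethyl member. The other two carbon-joined members have C4 with a charge of -0.08 e at the transition state of the cyclopropyl member and C4 with a charge of -0.16 e at the transition state of the trifluoromethyl member. With oxygen on that atom there is C4 with a charge of 0.10 e at the transition state of the methoxy member and C4 with a charge of 0.08 e at the transition state of the acetoxy member. With a halogen there is C4 with a charge of 0.19 e at the transition state of the fluoro member, C4 with a charge of -0.11 e at the transition state of the chloro member and C4 with a charge of -0.16 e at the transition state of the bromo member.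

Does the charge on C4 go along with the barrier?

Among the ten members, in twelve of the seventeen pairs that differ in both, the lower barrier in electronic energy above the separated molecules at ωB97M-V/def2-TZVP//B3LYP-D3(BJ)/def2-SVP in the gas phase goes with the more positive charge on C4 at the transition state, in the other five with the more negative: the two do not go one way together; in three further pairs the barrier differs though that charge does not.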